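`COC[C:2]1=[CH:6][C:7](=O)[C@H:9]1F`

Let us start at the board with what hangs on the ring. C2 carries a methoxymethyl group. C6, next door, carries a hydrogen and shares the ring double bond with C2. C7 is a carbonyl carbon, bonded to C6 on one side and to C9 on the other. C9 is the saturated corner: it bears a fluorine and a hydrogen, and it closes back onto C2. The ring has four members.

Now we write the step in full, from left to right: `COC[C:2]1=[CH:6][C:7](=O)[C@H:9]1F>>COC/[C:2]([CH:6]=[C:7]=O)=[CH:9]\F`.

The step drawn here, read from left to right, is an electrocyclic ring opening of a cyclobutenone to a vinylketene.

Reading across the arrow, we can list which bonds have to change. C7-C9 breaks, and it is the one bond that breaks. C7-C6 rises to a double bond. C2-C9 rises to a double bond. C6-C2 drops to a single bond. So the oxygen stays on C7, the methoxymethyl group stays on C2, and the fluorine stays on C9. On the right, C7 stands in an open chain, doubly bonded to both C6 and its oxygen.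

What would one say from these drawings alone, with no calculation on the board? The forecaster reasoned that C9 would twist as the ring bond stretches. The forecaster inferred that the fluorine would rotate outward during that twist. It expected this outward turn to bring the barrier below that of the parent ring. The forecaster judged that the overall energy change should stay close to thermoneutral. It concluded that the transition state should therefore lie near the middle of the path. The forecaster argued that one breaking bond should carry the other changes along continuously, so the path should have a single transition state and no intermediate.

With those thoughts on the left of the board, we turn to the path itself and fix our terms: what follows is electronic energy at B3LYP-D3(BJ)/def2-SVP in the gas phase wherever nothing else is named, with each barrier counted from the minimum at the reactant end of the path. For the bonds, bond orders are Wiberg bond orders in the IAO basis and charges are IAO charges.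

Two things go on the board as we walk: the energy, and the length and order of the one bond that breaks. At our opening stop we look at that ring bond on the climb: 50% into the stretch of the path in which the bonds change, the electronic energy at B3LYP-D3(BJ)/def2-SVP in the gas phase stands at 20.1 kcal/mol above the minimum at the reactant end of the path; C7-C9 is 1.98 Å long (bond order 0.56).

Where does the transition state lie? The transition state comes at 60% of the stretch of the path in which the bonds change. And how far along is the breaking bond by then? C7-C9 reaches half of its change at 57% of that stretch. The blind forecast that the transition state would be central holds: judged by how far the bond changes have come, the transition state is central.

Now the height of that saddle point. The calculation finds a barrier of 21.7 kcal/mol in electronic energy above the minimum at the reactant end of the path at B3LYP-D3(BJ)/def2-SVP in the gas phase. Right beside it we write a barrier of 25.5 kcal/mol in electronic energy above the minimum at the reactant end of the path at ωB97M-V/def2-TZVP//B3LYP-D3(BJ)/def2-SVP in the gas phase. As for the number itself, the blind forecast of 22.0 kcal/mol for the barrier in electronic energy above the minimum at the reactant end of the path at B3LYP-D3(BJ)/def2-SVP in the gas phase lies 0.3 kcal/mol over the calculated value and counts as a hit.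

And the shape of the path? The blind forecast that the path would run in one stage holds: the path has a single stage.

We go over the top and keep our eyes on the same ring bond at our next stop: 100% into the stretch of the path in which the bonds change, the electronic energy at B3LYP-D3(BJ)/def2-SVP in the gas phase stands at 9.2 kcal/mol above the minimum at the reactant end of the path; C7-C9 is 2.48 Å long (bond order 0.09). The point at 100% of that stretch is not the path's end: its energy stands 13.6 kcal/mol above the minimum at the product end of the path. For the step as a whole we write a reaction energy in electronic energy between the minima at the two ends of the path at B3LYP-D3(BJ)/def2-SVP in the gas phase that comes to -4.4 kcal/mol.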